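Here is the problem as it is set. Take the reaction `O=C[NH:2][NH:8][NH:6][CH3:4]>>[CH4:4].[H]/[N:6]=[NH+:8]\[N:2]=C/[O-]`, in which one molecule, `CNNNC=O`, gives methane and a three-nitrogen chain that carries the formyl group. How high is the barrier, and where does the transition state stand between the two sides? For the convention, energies are given in electronic energy at B3LYP-D3/TZVP in the gas phase, unless something else is named, and a barrier is counted from the reactant as the data set optimised it on its own. The energies are the RGD1 data set's own, at B3LYP-D3/TZVP; the set assigned the saddle point to this reaction with a trained classifier and reports no path followed from it at a DFT level; bond orders and charges are ours, at B3LYP-D3(BJ)/def2-SVP on the data set's geometries.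

Now the solution, and you begin with the drawing alone. Which bonds change? H2 sits on N2, the nitrogen next to the formyl carbon. The methyl carbon C4 sits on N6, at the other tip of the chain, and N8 lies between the two nitrogens. In the products the former H2 is found on C4. So N2-H2 breaks, C4-N6 breaks and C4-H2 forms. What kind of transition state does that make? Count the atoms: H2, N2, N8, N6 and C4 close a ring of five.

What would you expect from the structures? The forecaster reasoned that a saturated methyl carbon should be a poor place to deliver a hydrogen. It thought that the remaining chain would have to take up electron density and would come out charge-separated. The forecaster argued that a ring of five would bend the hydrogen transfer away from a straight line. It reasoned that the formyl group could help by making H2 acidic, and it held that this help would leave the main difficulty standing. From all this the forecaster expected a costly step. It also expected C4-N6 to be stretched a good deal at the saddle point, and it expected N2-H2 to be stretched while H2 stayed nearer to nitrogen than to carbon.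

How high is the climb? The calculation gives a barrier of 69.5 kcal/mol in electronic energy at B3LYP-D3/TZVP in the gas phase (above the reactant as the data set optimised it on its own). On the height, the blind forecast of 54.0 kcal/mol for the barrier in electronic energy at B3LYP-D3/TZVP in the gas phase (above the reactant as the data set optimised it on its own) came out 15.5 kcal/mol too low. And the two sides against each other? The calculation gives a reaction energy of 13.5 kcal/mol in electronic energy at B3LYP-D3/TZVP in the gas phase (between the molecules of the two sides, each as the data set optimised it on its own). For the way back it gives a 56.0 kcal/mol reverse barrier in electronic energy at B3LYP-D3/TZVP in the gas phase (above the separate products, each as the data set optimised it on its own).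

Next, what does the ring look like at the saddle point? The calculation finds lengths of 1.57 Å for C4-H2 and 2.36 Å for C4-N6 and 1.19 Å for N2-H2 at the transition state. On the carbon-nitrogen distance, the forecast of 2.10 Å for C4-N6 came out 0.26 Å too short. On the distance from nitrogen to hydrogen, the forecast of 1.35 Å for N2-H2 came out 0.16 Å too long.

How far has each bond come? You need a yardstick here: bond orders are Wiberg bond orders in the IAO basis and charges are IAO charges, at B3LYP-D3(BJ)/def2-SVP on the data set's geometries. By that yardstick C4-N6 has made 58% of its change in bond order at the transition state, and N2-H2 has made 35% of its change in bond order. For the new bond to carbon, C4-H2 has made 34% of its change in bond order. Comparing the two breaking bonds, at the transition state, C4-N6 is further along than N2-H2. What about the nitrogen chain itself? There the calculation gives a bond order of 1.40 for N8-N6 at the transition state and a bond order of 1.09 for N8-N2. And the position of the saddle point as a whole? Here on average the three forming and breaking bonds stand at 42% of their change in bond order, and the transition state is central.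

The answer: a barrier of 69.5 kcal/mol in electronic energy at B3LYP-D3/TZVP in the gas phase (above the reactant as the data set optimised it on its own); a central transition state.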